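Look at the groups on the reacting atoms, everyone: a methyl group on a positively charged nitrogen, and a negatively charged methylene end three bonds along the chain from that nitrogen, in this step: `N[N@H+:8](/[N:2]=[CH:4]\[CH2-:3])[CH3:1]>>N[NH:8]/[N:2]=[CH:4]\[CH2:3][CH3:1]`. The steps of one class all share one pattern of changing bonds between the same elements; in this step a carbon-carbon bond forms and a carbon-nitrogen bond breaks; the members are steps that start from one molecule, taken from a public data set and computed anew. In the steps of one class the same bonds change and the same ones share an atom; the members have at most 10 non-hydrogen atoms.

What is the reactant? It is an open chain, neutral overall, that carries both formal charges. N8 bears the positive one and has four substituents: the methyl group C1, an amino group, a hydrogen and N2. N2 has a double bond to C4, C4 carries one hydrogen, and C3, the methylene end, bears the negative charge with two hydrogens and C4 as its neighbours. Which atoms do you watch? Three of them: C1, N8 and C3. Which bonds change as drawn? C3-C1 forms and C1-N8 breaks, in the same step. What is new in the product? C4 now carries an ethyl group, made of C3 and C1, and N8 is a neutral nitrogen bearing its hydrogen, its amino group and N2.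

Measured from the minimum at the reactant end of the path, the two barriers share one level, B3LYP-D3(BJ)/def2-SVP, which also gave geometries and harmonic frequencies; the gas counts as ideal, 1 atm, 298.15 K; in this class one molecule passes through the saddle point. A free energy of activation holds more than the electronic barrier: the changes in zero-point energy and thermal enthalpy, and the entropy change times minus the temperature. In free energy the barrier of this step reads 32.7 kcal/mol, in electronic energy 35.5 kcal/mol: they differ by the correction, -2.8 kcal/mol. One molecule keeps its translation and nearly all its rotation: the entropy term alone comes to -0.3 kcal/mol. 135 of this class's steps give a median correction of -1.6 kcal/mol; their middle four fifths span -3.1 kcal/mol to -0.2 kcal/mol; the step told here lies inside that range. The rule to carry over: electronic barrier less 1.6 kcal/mol gives the barrier in free energy, within 1.5 kcal/mol for at least four in five counted steps. The rule's answer for this step is 33.9 kcal/mol, the calculated barrier 32.7 kcal/mol; they part by 1.2 kcal/mol: inside the margin. With the geometries unchanged, a better level, ωB97M-V/def2-TZVP, gives this step an electronic barrier of 43.5 kcal/mol.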